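Notes to self, groups first, read off `C1COC(/[CH:6]=[CH:7]/[CH2:3][N:1]=[N+:9]=[N-:4])O1>>C1COC([C@@H:6]([N:4]=[N+:9]=[N-:1])[CH:7]=[CH2:3])O1`: C3 is a methylene carbon carrying the azide through N1, and it is joined to C7; C7 and C6 are the two alkene carbons, each with one hydrogen, and the double bond is drawn trans; C6 carries the acetal carbon of a dioxolane. As drawn, from left to right, this step is a [3,3]-sigmatropic shift of an allylic azide (Winstein rearrangement).

The dioxolane is a five-membered ring of three carbons and two oxygens, and both oxygens sit on that acetal carbon, which has one hydrogen of its own. Every ring bond is drawn the same on both sides of the arrow. In the azide, N1 is the nitrogen bonded to carbon, N9 is the central nitrogen with the formal plus charge, and N4 is the terminal nitrogen with the formal minus charge. The reacting atoms are joined in one chain: C6, C7, C3, N1, N9, N4.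

The two ends of that chain meet: N4-C6 forms, a new carbon-nitrogen bond. N1-C3 breaks. C3-C7 rises to a double bond and C7-C6 drops to a single bond, so the alkene now spans C3 and C7. Every hydrogen stays on its carbon, and reactant and product are isomers. What is new in the product: C6 is a stereocentre bearing a hydrogen, the acetal carbon, C7 and the azide through N4, with N9 central and N1 now the terminal nitrogen with the formal minus charge; C3 is the methylene end of a vinyl group.

Both barriers are electronic energies in the gas phase, counted from the reactant at its lowest located minimum, on geometries from B3LYP-D3(BJ)/def2-SVP. Between B3LYP/def2-SVP and B3LYP-D3(BJ)/def2-SVP this step's barrier moves by -2.5 kcal/mol: from 26.9 kcal/mol to 24.4 kcal/mol. Among the 46 steps of its class computed alike the median move is -2.7 kcal/mol; between -2.9 kcal/mol and -2.3 kcal/mol lie eight of ten: this step lies inside that span. The barrier at B3LYP/def2-SVP with the class's median added came within 0.4 kcal/mol of the barrier at B3LYP-D3(BJ)/def2-SVP in eight of ten or more of these steps: allow for as much on a next step of the class. For this step too the sum came within the allowance: 24.2 kcal/mol, 0.2 kcal/mol from its barrier at B3LYP-D3(BJ)/def2-SVP; taken as it is, the barrier at B3LYP/def2-SVP misses that at B3LYP-D3(BJ)/def2-SVP by 2.5 kcal/mol; this step is one of the 46 steps counted.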